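Question: which bonds change in this step, and how high is its barrier?

As drawn, the reaction is `C/[CH:4]=[CH:5]/[CH:1]=[CH2:6].N#C/[CH:8]=[CH:9]/C#N>>C[C@H:4]1[CH:5]=[CH:1][CH2:6][C@H:8](C#N)[C@H:9]1C#N`. As drawn, from left to right, this step is a Diels-Alder reaction.

In `[CH2:6]=[CH:1]/[CH:5]=[CH:4]/C`, the diene, a methyl group sits on C4 at one end of the four-carbon chain C4, C5, C1, C6. The other end, C6, is a bare methylene end, and the inner carbons C5 and C1 each carry one hydrogen. In `N#C/[CH:8]=[CH:9]/C#N`, one cyano group sits on C8 and one on C9, the two carbons of its central double bond.

C6-C8 forms as a new bond, joining the methylene end of the diene to one cyano-bearing carbon. C4-C9 forms as a new bond as well, joining the methyl-bearing carbon to the other cyano-bearing carbon. C6-C1 drops to a single bond, and C5-C4 drops to a single bond. C1-C5 rises to a double bond. C8-C9 drops to a single bond.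

The new ring of the product has six carbon atoms: C4 now bears the methyl group and a hydrogen, C8 and C9 each a cyano group and a hydrogen, and C6 two hydrogens.

B3LYP-D3(BJ)/def2-SVP, gas phase, for energies, geometries and harmonic frequencies alike; in this class two molecules meet at the saddle point, and both barriers count from the separated molecules. Vibrations keep half a quantum each even at absolute zero: the zero-point energy; its change on the way to the saddle point goes into the barrier. The electronic barrier of this step, 9.5 kcal/mol, becomes 11.5 kcal/mol with zero-point energy: the correction amounts to +2.0 kcal/mol. 3,922 steps of the class are counted: their median correction is +1.7 kcal/mol, and four of five run from +1.3 kcal/mol to +2.1 kcal/mol; this step's correction lies inside that range. With 1.7 kcal/mol added, the electronic barrier met the barrier with zero-point energy within 0.4 kcal/mol in at least four of five counted steps; the same serves for a further step of the class. This step's own sum, 11.2 kcal/mol, misses the computed 11.5 kcal/mol by 0.3 kcal/mol: inside the margin.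

How often such an estimate holds was counted on some computed cases of the class; for further cases it may hold less often.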